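`CC(C)[C:8]1=[CH:4][C@@H:1](C)[O:9][C:3](=O)[CH2:7]1`

An isopropyl group sits on C8, a methyl group on C1 and a carbonyl oxygen on C3 in the reaction `CC(C)[C:8]1=[CH:4][C@@H:1](C)[O:9][C:3](=O)[CH2:7]1>>CC(C)[C:8](/[CH:4]=[CH:1]\C)=[CH2:7].O=[C:3]=[O:9]`.

As drawn, from left to right, this step is a retro-hetero-Diels-Alder loss of carbon dioxide from a 3,6-dihydro-2-pyranone to a diene.

What is the molecule on the left? The reactant `CC(C)[C:8]1=[CH:4][C@@H:1](C)[O:9][C:3](=O)[CH2:7]1` is a ring of six atoms, five carbons and one oxygen. O9 is the ring oxygen, joined to C1 and to the carbonyl carbon C3, and these two atoms make up the ester group of the ring. C7 is a methylene carbon between C3 and C8. C8 and C4 share the one ring double bond. C1 carries a hydrogen besides its methyl group and is a stereocentre.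

What stands on the right? There are two separate molecules, the diene `[CH2:7]=[C:8](/[CH:4]=[CH:1]\C)C(C)C` and carbon dioxide `O=C=O`. The diene is an open chain with C7 as its methylene end. As drawn, C8 and the methyl group on C1 stand cis across the second double bond.

Which bonds are gone, and which are new? C7-C3 breaks and C1-O9 breaks. C7-C8 rises to a double bond, and C4-C1 rises to a double bond. C8-C4 drops to a single bond. O9-C3 rises to a double bond in carbon dioxide. The stereocentre at C1 is gone on the product side.

The geometries come from B3LYP-D3(BJ)/def2-SVP and stay the same at both levels; all energies are electronic energies in the gas phase; each reaction energy is taken between the separate, relaxed molecules of the two sides.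

For this step the calculation gives a reaction energy of 7.7 kcal/mol at B3LYP-D3(BJ)/def2-SVP and of 1.4 kcal/mol at B3LYP-D3(BJ)/def2-TZVP: a shift of -6.3 kcal/mol.

In this class, with 492 steps counted, the shift has a median of -6.4 kcal/mol, eight of ten from -7.1 kcal/mol to -5.9 kcal/mol; this step is among those counted and lies inside that span.

With a further step of this class in hand, take 6.4 kcal/mol off its reaction energy at B3LYP-D3(BJ)/def2-SVP to estimate the one at B3LYP-D3(BJ)/def2-TZVP, allowing 0.7 kcal/mol, as far as that span reaches from the median; the margin tells how well the one level can stand in for the other in this class, not how accurate either is.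

Worked on this step, 7.7 kcal/mol less 6.4 kcal/mol makes 1.3 kcal/mol, against 1.4 kcal/mol at B3LYP-D3(BJ)/def2-TZVP; the difference, 0.1 kcal/mol, is inside the margin.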